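`c1coc([C:10]2=[CH:4][C:8](=[O:3])[C:1](=[O:2])[O:9]2)c1`

Look at the ring first, and take your time with it. You are looking at a five-membered ring with a furan ring hanging on it. C1 and C8 are neighbours, and each bears a carbonyl oxygen, O2 on C1 and O3 on C8. C10 carries the furan ring and is joined to O9, which links it to C1. C4 is the lone ring carbon with a hydrogen, sitting between C8 and C10. Here is the reaction as drawn: `c1coc([C:10]2=[CH:4][C:8](=[O:3])[C:1](=[O:2])[O:9]2)c1>>c1coc([C:10]([CH:4]=[C:8]=[O:3])=[O:9])c1.[C-:1]#[O+:2]`. The step drawn here, read from left to right, is a loss of carbon monoxide from a furan-2,3-dione to an alpha-oxoketene.

Which bonds must go? O9-C1 breaks, and C1-C8 breaks. Both end on C1, so C1 leaves with O2 as carbon monoxide. What happens to the atoms left behind? O9-C10 rises to a double bond, C8-C4 rises to a double bond, and C4-C10 drops to a single bond, while in the departing carbon monoxide C1-O2 rises to a triple bond.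

What height should you expect from the structures alone? The forecaster reasoned that C1-C8 would be a weak bond between two electrophilic carbons. It expected the furan ring to feed electrons into the new ketone and lower the barrier somewhat. The forecaster pictured a weak but still covalent bond breaking in a concerted pericyclic transition state. And the energy of the whole step? The forecaster thought that carbon monoxide should be a very stable small molecule to release. It reasoned that two bonds would break while only a ketene cumulene and a ketone pi bond would form, a mistaken tally, since C1-O2 also gains a pi bond and C4-C10 loses one. The forecaster concluded that the step should be close to thermoneutral and slightly uphill.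

Now to the calculation, and to what its energies mean: unless something else is named, an energy here is an electronic energy at ωB97M-V/def2-TZVP on geometries from B3LYP-D3(BJ)/def2-SVP in the gas phase, and a barrier is counted from the reactant at its lowest located minimum. The calculation gives a 26.8 kcal/mol barrier in electronic energy above the reactant at its lowest located minimum at ωB97M-V/def2-TZVP//B3LYP-D3(BJ)/def2-SVP in the gas phase. The blind forecast of 33.0 kcal/mol for the barrier in electronic energy above the reactant at its lowest located minimum at ωB97M-V/def2-TZVP//B3LYP-D3(BJ)/def2-SVP in the gas phase came out 6.2 kcal/mol too high.

What else can be called the barrier? Add zero-point energy and you have a 24.1 kcal/mol barrier in electronic energy with zero-point energy above the reactant at its lowest located minimum at ωB97M-V/def2-TZVP//B3LYP-D3(BJ)/def2-SVP in the gas phase. Pass to enthalpy and you reach a 24.8 kcal/mol barrier in enthalpy above the reactant at its lowest located minimum at ωB97M-V/def2-TZVP//B3LYP-D3(BJ)/def2-SVP in the gas phase. Free energy comes next, with a 23.1 kcal/mol barrier in free energy (harmonic, 1 atm) above the reactant at its lowest located minimum at ωB97M-V/def2-TZVP//B3LYP-D3(BJ)/def2-SVP in the gas phase. Treat the low modes after Grimme and you arrive at a 23.3 kcal/mol barrier in free energy (low modes after Grimme, 1 atm) above the reactant at its lowest located minimum at ωB97M-V/def2-TZVP//B3LYP-D3(BJ)/def2-SVP in the gas phase. The standard state is the fixed pressure or concentration to which a free energy refers each species. Change it and the harmonic treatment gives a 23.1 kcal/mol barrier in free energy (harmonic, 1 M) above the reactant at its lowest located minimum at ωB97M-V/def2-TZVP//B3LYP-D3(BJ)/def2-SVP in the gas phase. The Grimme treatment then gives a 23.3 kcal/mol barrier in free energy (low modes after Grimme, 1 M) above the reactant at its lowest located minimum at ωB97M-V/def2-TZVP//B3LYP-D3(BJ)/def2-SVP in the gas phase.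

Now hold the geometries and vary the method. On the geometries optimised at B3LYP-D3(BJ)/def2-SVP, the saddle point's and those of the minima on both sides, the barrier in electronic energy above the reactant at its lowest located minimum in the gas phase comes to 27.3 kcal/mol at B3LYP-D3(BJ)/def2-SVP, 29.4 kcal/mol at M06-2X/6-31G(d), 31.6 kcal/mol at ωB97X-D/def2-SVP and 26.8 kcal/mol at ωB97M-V/def2-TZVP. How far does each method move? Going from B3LYP-D3(BJ)/def2-SVP to M06-2X/6-31G(d)//B3LYP-D3(BJ)/def2-SVP, in electronic energy in the gas phase, raises the barrier, counted from the reactant at its lowest located minimum, by 2.2 kcal/mol. Likewise, going from B3LYP-D3(BJ)/def2-SVP to ωB97X-D/def2-SVP//B3LYP-D3(BJ)/def2-SVP, in electronic energy in the gas phase, raises the barrier, counted from the reactant at its lowest located minimum, by 4.3 kcal/mol.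

And if you surround the molecule with a continuum? First, going from the gas phase to a conductor-like polarizable continuum model of toluene at B3LYP-D3(BJ)/def2-SVP, in electronic energy, raises the barrier, counted from the reactant at its lowest located minimum, by 2.0 kcal/mol. Second, going from the gas phase to the SMD (solvation model based on density) continuum model of toluene at B3LYP-D3(BJ)/def2-SVP, in electronic energy, raises the barrier, counted from the reactant at its lowest located minimum, by 3.1 kcal/mol. Third, going from the gas phase to a conductor-like polarizable continuum model of acetonitrile at B3LYP-D3(BJ)/def2-SVP, in electronic energy, raises the barrier, counted from the reactant at its lowest located minimum, by 3.7 kcal/mol. Fourth, going from the gas phase to the SMD (solvation model based on density) continuum model of acetonitrile at B3LYP-D3(BJ)/def2-SVP, in electronic energy, raises the barrier, counted from the reactant at its lowest located minimum, by 4.9 kcal/mol.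

Where does the step lead? The step ends with a reaction energy of 11.3 kcal/mol in electronic energy between the minima at the two ends of the path at ωB97M-V/def2-TZVP//B3LYP-D3(BJ)/def2-SVP in the gas phase. The same path shows a reaction energy of 18.1 kcal/mol in electronic energy between the minima at the two ends of the path at B3LYP-D3(BJ)/def2-SVP in the gas phase. The products show a reaction energy of 13.2 kcal/mol in electronic energy between the separate, relaxed molecules of the two sides at ωB97M-V/def2-TZVP//B3LYP-D3(BJ)/def2-SVP in the gas phase. The blind forecast of 6.0 kcal/mol for the reaction energy in electronic energy between the separate, relaxed molecules of the two sides at ωB97M-V/def2-TZVP//B3LYP-D3(BJ)/def2-SVP in the gas phase came out 7.2 kcal/mol too low.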